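Bonds to make in `Fc1ccccc1[C:3]([CH:4]=[C:9]=[O:7])=[O:6].[CH:10]#[CH:1]>>Fc1ccccc1-[c:3]1[cH:4][c:9](=[O:7])[cH:1][cH:10][o:6]1`: O6-C10 and C9-C1, and none to break outright. As drawn, from left to right, this step is a [4+2] cycloaddition of an alpha-oxoketene with an alkyne to a 4H-pyran-4-one. On the left stands the alpha-oxoketene. Its chain runs from C3, a ketone carbon double-bonded to O6 and carrying an ortho-fluorophenyl group, through C4, which bears one hydrogen, to C9, the ketene carbon, double-bonded to both C4 and O7. Its partner is acetylene: C10 and C1 joined by a triple bond, with one hydrogen on each carbon. On the right stands a single molecule, built on a six-membered ring of O6, C3, C4, C9, C1 and C10. O6 is the ring oxygen, joined to C3 and to C10. O6-C3 drops to a single bond, and C3-C4 rises to a double bond. C4-C9 drops to a single bond. C10-C1 drops from a triple to a double bond. C9 lies between C4 and C1 and carries O7 as the ring's carbonyl group. The ortho-fluorophenyl group stands on C3, right beside the ring oxygen. Electronic energies in the gas phase are used throughout; each reaction energy is taken between the separate, relaxed molecules of the two sides; one set of geometries, optimised at B3LYP-D3(BJ)/def2-SVP, serves both levels. This step's reaction energy is -63.4 kcal/mol at B3LYP-D3(BJ)/def2-SVP and -56.3 kcal/mol at ωB97M-V/def2-TZVP; that is a shift of +7.1 kcal/mol. For this class (277 counted steps), shifts run from +4.5 kcal/mol to +7.2 kcal/mol in eight cases of ten, with a median of +6.0 kcal/mol; this step, one of those counted, lies inside that span. As to a further step of the class, add 6.0 kcal/mol to its reaction energy at B3LYP-D3(BJ)/def2-SVP to estimate the one at ωB97M-V/def2-TZVP, allowing 1.5 kcal/mol, as far as that span reaches from the median; it is the shift's spread that the margin measures: how near either level comes to the true value is another matter. For this step the rule yields -63.4 kcal/mol plus 6.0 kcal/mol, that is -57.4 kcal/mol; the calculation at ωB97M-V/def2-TZVP has -56.3 kcal/mol; the two values lie 1.1 kcal/mol apart, inside the margin.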